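`CC(C)/[CH:2]=[S+:1]/[O-:7].COC(=O)[CH:8]=[CH2:5]`

Notes to self on one change. Both reactions use the same three-atom partner, `CC(C)/[CH:2]=[S+:1]/[O-:7]`: C2 bears an isopropyl group and a hydrogen, S1 sits in the middle, and O7 is the oxygen end. The alkene partner has a methylene end, C5, and a substituted end, C8. The one change sits on C8: methoxycarbonyl in `[CH2:5]=[CH:8]C(=O)OC`, methyl in `[CH2:5]=[CH:8]C`. C2-C8 forms and O7-C5 forms, closing a five-membered ring through S1. That puts the changed group right on an atom that gains a bond.

From the structures one would expect the filled orbital of the three-atom partner and the empty orbital of the alkene to set the pace. The forecaster reasoned that the ester would pull that empty orbital down and polarize the double bond. It expected charge developing at C8 to spread into the carbonyl as C2-C8 formed. The methyl group was thought to raise the empty orbital mildly and offer no such help. The forecaster concluded that this electronic difference would decide the pair, and it expected the methoxycarbonyl member to have the clearly lower barrier. It guessed a size for the gap as well.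

The level is ωB97M-V/def2-TZVP//B3LYP-D3(BJ)/def2-SVP in the gas phase and the energies are given in electronic energy, unless something else is named; a barrier is counted from the separated molecules. The members are compared by their exo transition states, and the endo ones are left out. The blind forecast that the methoxycarbonyl member would have the lower barrier holds: the barrier in electronic energy above the separated molecules at ωB97M-V/def2-TZVP//B3LYP-D3(BJ)/def2-SVP in the gas phase for the methyl member, 22.5 kcal/mol, is higher than that for the methoxycarbonyl member, 16.5 kcal/mol. As for the size of the gap, the blind forecast of 4.0 kcal/mol for the gap by which the methoxycarbonyl member would lie below the other, both barriers taken in electronic energy above the separated molecules at ωB97M-V/def2-TZVP//B3LYP-D3(BJ)/def2-SVP in the gas phase, came out 2.0 kcal/mol too small, which counts as a hit. From one member to the other, the barrier in electronic energy above the separated molecules at ωB97M-V/def2-TZVP//B3LYP-D3(BJ)/def2-SVP in the gas phase of the methoxycarbonyl member lies 6.0 kcal/mol below that of the methyl member.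

Now the transition states. Bond orders are Wiberg bond orders in the IAO basis and charges are IAO charges, at B3LYP-D3(BJ)/def2-SVP. The transition state is early in both members. At the product end, the reaction energy in electronic energy between the separate, relaxed molecules of the two sides at ωB97M-V/def2-TZVP//B3LYP-D3(BJ)/def2-SVP in the gas phase for the methyl member, -35.3 kcal/mol, and that for the methoxycarbonyl member, -35.0 kcal/mol, are about the same.

The next bond to ask about is C2-C8, at the carbon bearing the changed group. C2-C8 at the transition state of the methoxycarbonyl member, 2.34 Å, is longer than that bond at the transition state of the methyl member, 2.23 Å. The other new bond is O7-C5, at the methylene end. O7-C5 at the transition state of the methyl member, 2.15 Å, is longer than that bond at the transition state of the methoxycarbonyl member, 1.98 Å. At the transition state of the methyl member, C2-C8 and O7-C5 are about equally far along.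

Now the charges on the reacting atoms, starting from C8, where the group sits. The charge on C8 at the transition state of the methoxycarbonyl member, -0.25 e, is more negative than that at the transition state of the methyl member, -0.15 e. On the three-atom partner, the charge on C2 at the transition state of the methyl member, -0.27 e, is more negative than that at the transition state of the methoxycarbonyl member, -0.24 e, and the charge on O7 at the transition state of the methyl member, -0.70 e, is more negative than that at the transition state of the methoxycarbonyl member, -0.66 e. That leaves C5, the methylene end. The charge on C5 at the transition state of the methoxycarbonyl member, -0.15 e, is more positive than that at the transition state of the methyl member, -0.20 e.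

Does the barrier go along with the charge on C5 at the transition state in this pair?

In this pair the lower barrier in electronic energy above the separated molecules at ωB97M-V/def2-TZVP//B3LYP-D3(BJ)/def2-SVP in the gas phase goes with the less negative charge on C5 at the transition state.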